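Two bonds have to be made in `CC(C)/[CH:4]=[S+:8]/[O-:9].C[C:7]#[C:2]Br>>CC(C)[C@@H:4]1[S:8][O:9][C:2](Br)=[C:7]1C`: C4-C7 and O9-C2. No bond is drawn as broken outright: C4-S8 drops to a single bond, and C7-C2, a triple bond on the left of the arrow, is a double bond on the right.

The step drawn here, read from left to right, is a 1,3-dipolar cycloaddition of a sulfine (a thiocarbonyl oxide) to an alkyne.

The structures say which atoms are in play. In `CC(C)/[CH:4]=[S+:8]/[O-:9]`, C4 carries the isopropyl group and one hydrogen and is doubly bonded to S8; S8 bears the formal positive charge, and O9, singly bonded to S8, bears the formal negative charge. In `C[C:7]#[C:2]Br`, C7 carries the methyl group and C2 carries the bromine, with the triple bond between them. C4 and O9 are the two ends of the chain through S8, and C7 and C2 are the two carbons of the triple bond, so joining C4 to C7 and O9 to C2 closes a ring. The drawn product `C[C:7]1=[C:2](Br)[O:9][S:8][C@H:4]1C(C)C` has that five-membered ring, with the atoms in the sequence C4, S8, O9, C2, C7; the bromine stays on C2, the methyl group on C7 and the isopropyl group on C4.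

The drawings leave the energy along the path open. What follows is electronic energy at B3LYP-D3(BJ)/def2-SVP in the gas phase wherever nothing else is named, with each barrier counted from the complex of the two partners. The bond orders are of Wiberg's kind, in the IAO basis.

In the calculation, for the pairs C4 with C7 and O9 with C2, at 1% of the stretch of the path in which the bonds change the electronic energy at B3LYP-D3(BJ)/def2-SVP in the gas phase is 9.8 kcal/mol above the complex of the two partners, with C4-C7 at 2.70 Å (bond order 0.05), O9-C2 at 2.56 Å (0.06).

Where does the transition state lie? The transition state comes at 38% of the stretch of the path in which the bonds change. Judged by how far the bond changes have come, the transition state is early.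

How high does it stand? The climb comes out as a barrier in electronic energy above the complex of the two partners at B3LYP-D3(BJ)/def2-SVP in the gas phase that comes to 18.1 kcal/mol. Beside it stands a barrier in electronic energy above the complex of the two partners at ωB97M-V/def2-TZVP//B3LYP-D3(BJ)/def2-SVP in the gas phase that comes to 26.1 kcal/mol. Along the path the bonds change in one stage.

Back to C4 with C7 and O9 with C2: at 75% of the stretch of the path in which the bonds change the electronic energy at B3LYP-D3(BJ)/def2-SVP in the gas phase is 9.1 kcal/mol below the complex of the two partners, with C4-C7 at 1.91 Å (bond order 0.79), O9-C2 at 1.67 Å (0.81).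

At 75% of that stretch the path is not yet at its end: the energy there lies 54.6 kcal/mol above the minimum at the product end of the path. For the whole step the calculation gives a -63.7 kcal/mol reaction energy in electronic energy between the minima at the two ends of the path at B3LYP-D3(BJ)/def2-SVP in the gas phase. A basis as small as def2-SVP describes oxidised sulfur poorly. B3LYP-D3(BJ)/def2-SVP puts this step's reaction energy too low: on the same geometries ωB97M-V/def2-TZVP gives -53.9 kcal/mol.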